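How high is the barrier for this step, and what happens to its bonds along the way?

Let us begin with the drawing, since a lot can be read straight from it: `CCC(=O)/[CH:8]=[CH:5]/[O:3][CH2:9][C:2]#[CH:4]>>CCC(=O)[C@@H:8]([CH:4]=[C:2]=[CH2:9])[CH:5]=[O:3]`. On the left, C8 carries a ketone carbonyl group whose other side holds an ethyl group, and C8 is double-bonded to C5. C5 holds the ether oxygen O3, and O3 leads to the methylene carbon C9. C9 is joined to C2, and C2 is triple-bonded to the terminal carbon C4. On the right, C8 is bonded to C4, C5 and O3 belong to an aldehyde group, and C4, C2 and C9 make up an allene. So C8-C4 forms and O3-C9 breaks. C8-C5 drops to a single bond, C5-O3 gains double-bond character, C9-C2 rises to a double bond, and C2-C4 drops from a triple to a double bond. At the transition state the reacting atoms form a ring of six atoms: C8, C5, O3, C9, C2 and C4.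

As drawn, from left to right, this step is a propargyl Claisen-type [3,3]-sigmatropic rearrangement to an allene.

What might one expect from these structures alone? The forecaster reasoned that the path would run in one stage, with both bond changes in the same region. The forecaster argued that the ether oxygen should stabilise positive character at C5 and that the acyl group should stabilise negative character at C8. The forecaster concluded that O3-C9 would change before C8-C4. The forecaster reasoned that the acyl group should help the barrier and that the s-cis shape should add to it. The forecaster expected a central transition state from the balance of an alkyne becoming an allene and an enol ether becoming an aldehyde.

Before we walk the path, a note: energies are given in electronic energy at B3LYP-D3(BJ)/def2-SVP in the gas phase, unless something else is named, and a barrier is counted from the minimum at the reactant end of the path. The charges are IAO charges and the bond orders are of Wiberg's kind, in the IAO basis.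

Keep your eye on C8-C4 and O3-C9. At 2% of the stretch of the path in which the bonds change the electronic energy at B3LYP-D3(BJ)/def2-SVP in the gas phase is 19.6 kcal/mol above the minimum at the reactant end of the path, with C8-C4 at 2.60 Å (bond order 0.05), O3-C9 at 1.47 Å (0.87).

Where does the transition state lie? The transition state comes at 38% of the stretch of the path in which the bonds change. The blind forecast that the transition state would be central does not hold: the two forming and breaking bonds have made 39% of their change in bond order at the transition state, on average: by that measure (under 40% early, over 60% late) it is early; where it lies on the way, in per cent of the stretch, is another measure.

Do C8-C4 and O3-C9 change one after the other? O3-C9 is half changed at 40% of the stretch of the path in which the bonds change, and C8-C4 is half changed at 50% of that stretch. The blind forecast that O3-C9 would change before C8-C4 along the path has the numbers leaning in its favour: they put O3-C9 ahead, though not by enough on every measure for a firm call.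

How high is the climb? The calculation gives a barrier of 34.9 kcal/mol in electronic energy above the minimum at the reactant end of the path at ωB97M-V/def2-TZVP//B3LYP-D3(BJ)/def2-SVP in the gas phase. Beside it stands a barrier of 30.6 kcal/mol in electronic energy above the minimum at the reactant end of the path at B3LYP-D3(BJ)/def2-SVP in the gas phase. The blind forecast of 31.0 kcal/mol for the barrier in electronic energy above the minimum at the reactant end of the path at B3LYP-D3(BJ)/def2-SVP in the gas phase was 0.4 kcal/mol too high, which counts as a hit.

And the shape of the path as a whole? The blind forecast that the path would run in one stage holds: the path runs in one stage.

Now return to C8-C4 and O3-C9. At 96% of the stretch of the path in which the bonds change the electronic energy at B3LYP-D3(BJ)/def2-SVP in the gas phase is 0.4 kcal/mol below the minimum at the reactant end of the path, with C8-C4 at 1.57 Å (bond order 0.92), O3-C9 at 2.44 Å (0.03).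

The point at 96% of that stretch is not the path's end: its energy stands 17.0 kcal/mol above the minimum at the product end of the path. In the calculation, the step has a -17.4 kcal/mol reaction energy in electronic energy between the minima at the two ends of the path at B3LYP-D3(BJ)/def2-SVP in the gas phase.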